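As drawn, the step reads `c1c(-c2ccc(-c3ccccc3)cc2)c([c:8]c(c(c1O)=O)OC[CH:1]=[CH2:4])C>>Oc1cc(c(C)[c:8]2[CH2:4][CH:1]COc2c1=O)-c1ccc(-c2ccccc2)cc1`. The reactant holds a seven-membered carbon ring that carries a ring carbonyl, a hydroxyl group, a methyl group, a biphenyl group and an allyloxy group. C8 belongs to this ring, bears the unpaired electron and no hydrogen, and stands between the carbon with the methyl group and the carbon with the allyloxy oxygen. C4 is the terminal methylene of the allyl double bond; C1, its partner, is joined to the methylene next to oxygen. One bond has to form, C4-C8, and no bond breaks as drawn. C4-C1 becomes a single bond, and in the product the unpaired electron stands on C1. In kind, the step is a six-membered ring closure by an aryl radical on an allyl group.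

How long is the forming bond at the saddle point, and what has become of the allyl double bond there? The computed structure shows C4-C8 at 2.29 Å at the saddle point, next to a C4-C1 distance of 1.34 Å at the saddle point. For comparison, the allyl double bond measures a C4-C1 distance of 1.32 Å at the path's start. The new bond shows C4-C8 at 1.53 Å at the path's end, beside C4-C1 measuring 1.49 Å in the path's last minimum.

What does the closure cost, and where does the step finish in energy? For both questions, the measure is gas-phase electronic energy, from the minimum at the start of the path. A neural network potential named OrbMol v2 provided the energies and coordinates. Closure of C4-C8 requires an 8.8 kcal/mol barrier. The balance of the step is a reaction energy of -25.5 kcal/mol, between the minima at either end. The barrier is that of a single initial conformer. The potential was fitted to ωB97M-V/def2-TZVPD.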